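`C[C@H:6](OC(F)(F)F)/[CH:5]=[CH:4]\[CH:7]=[CH2:1]`

Two bonds to one hydrogen define this step: H6-C1 forms and H6-C6 breaks. In the reactant `C[C@H:6](OC(F)(F)F)/[CH:5]=[CH:4]\[CH:7]=[CH2:1]`, H6 stands on C6, the carbon that also bears a methyl group and the trifluoromethoxy group. From C6 the chain runs through C5, C4 and C7 to the terminal methylene carbon C1, with double bonds drawn between C5 and C4 and between C7 and C1. The hydrogen leaves one end of this five-carbon chain and arrives at the other end. The carbon skeleton between the two ends has to rearrange in the same step. C6-C5 rises to a double bond and C4-C7 rises to a double bond. C5-C4 drops to a single bond, and C7-C1 drops to a single bond. The product `C/[C:6](OC(F)(F)F)=[CH:5]/[CH:4]=[CH:7]\[CH3:1]` is again a conjugated diene, now with the trifluoromethoxy group on an olefinic carbon and with C1 as a methyl group. No atom is added or removed; the two sides are isomers.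

How high is the barrier for this hydrogen shift, and how does the number depend on the level at which the energy is evaluated? A convention is needed here: the level is B3LYP-D3(BJ)/def2-SVP in the gas phase and the energies are given in electronic energy, unless something else is named; a barrier is counted from the reactant at its lowest located minimum. The saddle point and the minima on both sides were optimised at this level, and every other level is a single point on those structures. For the geometry's own level the calculation finds a barrier in electronic energy above the reactant at its lowest located minimum at B3LYP-D3(BJ)/def2-SVP in the gas phase that comes to 36.1 kcal/mol. The isomerisation itself comes with a -4.9 kcal/mol reaction energy in electronic energy between the separate, relaxed molecules of the two sides at B3LYP-D3(BJ)/def2-SVP in the gas phase.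

What do the other levels give? The survey begins with the level of the same name and another basis set, which yields a barrier in electronic energy above the reactant at its lowest located minimum at B3LYP-D3(BJ)/def2-TZVP//B3LYP-D3(BJ)/def2-SVP in the gas phase that comes to 39.0 kcal/mol. Against the starting value, going from B3LYP-D3(BJ)/def2-SVP to B3LYP-D3(BJ)/def2-TZVP//B3LYP-D3(BJ)/def2-SVP, in electronic energy in the gas phase, raises the barrier, counted from the reactant at its lowest located minimum, by 2.9 kcal/mol. Next comes a barrier in electronic energy above the reactant at its lowest located minimum at B3LYP/6-31G(d)//B3LYP-D3(BJ)/def2-SVP in the gas phase that comes to 39.5 kcal/mol. In this case, going from B3LYP-D3(BJ)/def2-SVP to B3LYP/6-31G(d)//B3LYP-D3(BJ)/def2-SVP, in electronic energy in the gas phase, raises the barrier, counted from the reactant at its lowest located minimum, by 3.5 kcal/mol. Then the second family of levels is taken up, and its first member has a barrier in electronic energy above the reactant at its lowest located minimum at M06-2X/6-31G(d)//B3LYP-D3(BJ)/def2-SVP in the gas phase that comes to 38.9 kcal/mol. Here, going from B3LYP-D3(BJ)/def2-SVP to M06-2X/6-31G(d)//B3LYP-D3(BJ)/def2-SVP, in electronic energy in the gas phase, raises the barrier, counted from the reactant at its lowest located minimum, by 2.8 kcal/mol. For the other member of this family, going from B3LYP-D3(BJ)/def2-SVP to M06-2X/def2-TZVP//B3LYP-D3(BJ)/def2-SVP, in electronic energy in the gas phase, raises the barrier, counted from the reactant at its lowest located minimum, by 4.6 kcal/mol. For the remaining level, going from B3LYP-D3(BJ)/def2-SVP to ωB97X-D/6-311+G(d,p)//B3LYP-D3(BJ)/def2-SVP, in electronic energy in the gas phase, raises the barrier, counted from the reactant at its lowest located minimum, by 4.2 kcal/mol.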